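The exam question asks how far the barrier and the reaction energy of one ring-forming step differ from level to level when the geometries come from a single optimisation. The step, with its reacting atoms labelled, is `CNC(=O)[C:3](/[CH:6]=[CH:8]/CCC[CH:1]=[CH2:4])=[CH2:2]>>CNC(=O)[C:3]1=[CH:6][C@@H:8]2CCC[C@H:1]2[CH2:4][CH2:2]1`.

On the left, C3 carries the methylamide group and the methylene end C2, which it holds by the double bond C3-C2. C3 is also joined by the single bond C6-C3 to C6, and C8-C6 is a second double bond. C8 carries a chain of three methylene groups that ends at C1, and C1-C4 is a double bond to a second methylene end. On the right, the product holds a six-membered ring fused to a five-membered ring, and the methylamide group stays on C3. Two bonds form, C8-C1 and C2-C4. C3-C2, C8-C6 and C1-C4 each drop to a single bond, and C6-C3 rises to a double bond.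

The step drawn here, read from left to right, is an intramolecular Diels-Alder reaction.

The saddle point and the minima on both sides were optimised at B3LYP-D3(BJ)/def2-SVP. At the saddle point, the two rings meet at a reacting carbon-carbon bond and the ring fusion is trans. The levels M06-2X/6-31G(d) and ωB97X-D/def2-SVP are single points on those geometries. Two things are open. What does going to each single point do to the barrier? And how high is the barrier at each of the three levels?

What follows is electronic energy at B3LYP-D3(BJ)/def2-SVP in the gas phase wherever nothing else is named, with each barrier counted from the reactant at its lowest located minimum. For the first single point, set against B3LYP-D3(BJ)/def2-SVP, M06-2X/6-31G(d)//B3LYP-D3(BJ)/def2-SVP raises the barrier, counted from the reactant at its lowest located minimum, by 1.9 kcal/mol, both in electronic energy in the gas phase. For the second single point, set against B3LYP-D3(BJ)/def2-SVP, ωB97X-D/def2-SVP//B3LYP-D3(BJ)/def2-SVP raises the barrier, counted from the reactant at its lowest located minimum, by 3.4 kcal/mol, both in electronic energy in the gas phase.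

Turning to the barriers themselves, the barrier in electronic energy above the reactant at its lowest located minimum in the gas phase, always with the saddle point and the minima on both sides as optimised at B3LYP-D3(BJ)/def2-SVP, comes to 21.0 kcal/mol at B3LYP-D3(BJ)/def2-SVP, 22.9 kcal/mol at M06-2X/6-31G(d) and 24.4 kcal/mol at ωB97X-D/def2-SVP.

Now the energy of the whole step, taken in the same order of levels. The level of the geometry gives a reaction energy of -34.0 kcal/mol in electronic energy between the separate, relaxed molecules of the two sides at B3LYP-D3(BJ)/def2-SVP in the gas phase. The first single point gives a reaction energy of -39.7 kcal/mol in electronic energy between the separate, relaxed molecules of the two sides at M06-2X/6-31G(d)//B3LYP-D3(BJ)/def2-SVP in the gas phase. The second single point gives a reaction energy of -42.5 kcal/mol in electronic energy between the separate, relaxed molecules of the two sides at ωB97X-D/def2-SVP//B3LYP-D3(BJ)/def2-SVP in the gas phase.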